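On seeing `c1cccnc1-c1oc2c(n1)CC[N:8](Cc1cc(ccc1)C#N)C2.C(=C)[CH2:6][Br:9]>>C=C[CH2:6][N@+:8]1(Cc2cccc(C#N)c2)CCc2nc(-c3ccccn3)oc2C1.[Br-:9]`, the forecaster reasoned that the lone pair of the ring nitrogen N8 would attack C6 from the back and expel bromide.

The drawing shows a displacement of halide from an alkyl halide by a tertiary amine.

What can be read from the drawing alone? In the substrate N8 carries three carbon substituents, and in the product N8 bears a formal positive charge beside a bromide ion. C6 is the carbon next to the vinyl group in the allyl bromide. That reading fixes the bonds in question and says nothing about energy.

What would have to be weighed to estimate the barrier? The forecaster reasoned that separating the developing charges would be costly. Three features should lower the barrier: the vinyl group next to C6, bromide as the leaving group, and electrostatic contact between the large substrate and the incipient bromide. The forecaster expected the substituents on N8 to offset part of that gain.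

And which distances would describe the transition state? The forecaster expected C6-Br9 to be stretched well beyond its normal length. It reasoned that N8-C6 would stay longer than the final bond because the substituents would keep the nitrogen from closing in.

Those are the claims to test, and a test needs to say what its numbers are. Behind energies and coordinates stands OrbMol v2, which is a neural network potential. Gas-phase electronic energy is meant, measured from the complex of both partners, if nothing else is said.

How large is the barrier, then? The calculation arrives at a barrier of 30.1 kcal/mol. The blind forecast of 16.0 kcal/mol for the barrier lies 14.1 kcal/mol under the calculated value. The barrier belongs to one initial conformer.

Next, what is the shape around the reacting carbon? The computed saddle point has an angle N8-C6-Br9 of 164° in the transition structure.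

How much of each bond is present in that structure? The charges and the Wiberg bond orders are those of GFN2-xTB. The computed values are a bond order of 0.36 for N8-C6 at the saddle point beside a bond order of 0.44 for C6-Br9.

Bond orders alone leave the distances open, so the breaking bond comes next. What is its length in each picture? The computation finds C6-Br9 measuring 1.96 Å at the path's start, against a C6-Br9 distance of 2.57 Å in the transition state. The guess of 2.50 Å for C6-Br9 is 0.07 Å shorter than the calculated value.

That leaves one question: how close does the nitrogen come to C6? The optimised structures have N8-C6 measuring 1.52 Å at the path's product end and an N8-C6 distance of 1.96 Å at the saddle. On the nitrogen side, the forecast of 2.10 Å for N8-C6 is 0.14 Å longer than the calculated value. The potential stands in for ωB97M-V in def2-TZVPD.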